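Bromo member: `O=[C:7]=[CH:1]Br.FC(F)C[CH:5]=[O:6]>>O=[C:7]1[C@H:1](Br)[C@H:5](CC(F)F)[O:6]1`

Fluoro member: `O=[C:7]=[CH:1]F.FC(F)C[CH:5]=[O:6]>>O=[C:7]1[C@@H:1](F)[C@@H:5](CC(F)F)[O:6]1`

The pair shown is made of two reactions of a single class: from left to right as drawn, a [2+2] cycloaddition of a ketene with a carbonyl compound to a beta-lactone each time.

Same in both: the aldehyde on the left-hand side, with C5 double-bonded to O6 and a two-carbon chain on C5 that ends in a difluoromethyl group. Its partner on the left is a ketene in each case, with C1 double-bonded to C7 and one hydrogen on C1. The right-hand side of each reaction is a single molecule, a beta-lactone, and its ring is four-membered. That ring runs C7, C1, C5, O6 and back to C7. For the two members alike, C1-C5 is a new bond and C7-O6 is a new bond, and the left-hand side has neither of them. C1-C7 drops to a single bond, and C5-O6 drops to a single bond. What differs is one group: a bromine atom in the bromo member, a fluorine atom in the fluoro member. It sits directly on an atom whose bonds change. On the left-hand side it is bonded to C1, the ketene carbon double-bonded to C7; on the right-hand side it is still bonded to C1, now a ring atom between C7 and C5.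

Right-hand side less left-hand side, taken between the separate, relaxed molecules of the two sides: that is either member's reaction energy; the four reaction energies are electronic energies, computed for the gas phase; the four numbers rest on the structures optimised at B3LYP-D3(BJ)/def2-SVP; lower means more negative or less positive, and a lower member is named only where the two differ by more than 1.0 kcal/mol.

At B3LYP-D3(BJ)/def2-SVP, -37.1 kcal/mol is computed as the reaction energy of the bromo member, -45.5 kcal/mol as that of the fluoro member; the two differ by 8.4 kcal/mol, with the fluoro member the lower.

Taken at B3LYP-D3(BJ)/def2-TZVP, the reaction energy is -31.5 kcal/mol in the bromo member's case and -39.0 kcal/mol in the fluoro member's; the difference comes to 7.5 kcal/mol, and the lower value belongs to the fluoro member.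

On paper, the fluoro member's reaction forwards and the bromo member's backwards add up to an exchange, whose energy is the fluoro member's reaction energy less the bromo member's.

Between B3LYP-D3(BJ)/def2-SVP and B3LYP-D3(BJ)/def2-TZVP the shifts in reaction energy are +5.6 kcal/mol for the bromo member, +6.5 kcal/mol for the fluoro member; with its sign, the difference is -8.4 kcal/mol before and -7.5 kcal/mol after the change, 0.9 kcal/mol apart.

For this class the count runs over 461 pairs, which draw on 357 reactions: this change of level shifts a reaction energy by 6.2 kcal/mol and the difference within a pair by 0.4 kcal/mol, median sizes; in eight pairs out of ten the difference changes by at most 1.1 kcal/mol; of 393 pairs with a lower member at B3LYP-D3(BJ)/def2-SVP, that member is still the lower at B3LYP-D3(BJ)/def2-TZVP in 382, the other one in none, and the call is too close in 11; this pair is part of that count.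

On a further pair from this class, the difference at B3LYP-D3(BJ)/def2-SVP serves as the estimate at B3LYP-D3(BJ)/def2-TZVP, to within 1.1 kcal/mol eight times out of ten; in 382 of the 393 ranked pairs the lower member stays the same; the 0.4 kcal/mol of a difference compares with 6.2 kcal/mol for a reaction energy on its own: at least double; the counts compare one setting with the other and give no verdict on either level.

Held against that rule, this pair's difference changes by 0.9 kcal/mol, within the rule's 1.1 kcal/mol; at B3LYP-D3(BJ)/def2-SVP as at B3LYP-D3(BJ)/def2-TZVP, the lower reaction energy belongs to the fluoro member.

How often such an estimate holds was counted on some computed cases of the class; for further cases it may hold less often.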